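Which bonds have to be made and which broken between the labelled atoms in `Cl[C:1]([CH:7]=[C:4]=[O:8])=[O:9].FC(F)(F)[C:10]#[CH:2]>>FC(F)(F)[c:10]1[c:4](=[O:8])[cH:7][c:1](Cl)[o:9][cH:2]1`? The step drawn here, read from left to right, is a [4+2] cycloaddition of an alpha-oxoketene with an alkyne to a 4H-pyran-4-one. Two bonds have to be made, O9-C2 and C4-C10. Every other change is a change of bond order, and the left side loses none of its links between labelled atoms. One molecule, `[O:8]=[C:4]=[CH:7][C:1](=[O:9])Cl`, is a chain of three carbons: C1 at one end, C7 in the middle and C4 at the other. C1 carries the chlorine and a double bond to O9, as in an acid chloride. C7 carries one hydrogen, a single bond to C1 and a double bond to C4, and C4 carries a double bond to O8, which completes the ketene unit. The other molecule, `[CH:2]#[C:10]C(F)(F)F`, is a terminal alkyne: C2 carries a hydrogen, C10 carries the trifluoromethyl group, and a triple bond joins them. The new bond O9-C2 forms between the acid chloride oxygen and the hydrogen-bearing alkyne carbon. The new bond C4-C10 forms between the central ketene carbon and the alkyne carbon with the trifluoromethyl group. Along the chain, O9-C1 drops to a single bond, C1-C7 rises to a double bond and C7-C4 drops to a single bond. C2-C10 drops from a triple to a double bond. The product `[O:8]=[c:4]1[cH:7][c:1](Cl)[o:9][cH:2][c:10]1C(F)(F)F` is a six-membered ring closed through O9: C1 keeps its chlorine, C4 its oxygen O8 as a ring carbonyl, C10 its trifluoromethyl group, and C2 and C7 their hydrogens. Counted from the separated molecules; in this class two molecules meet at the saddle point; all at B3LYP-D3(BJ)/def2-SVP in the gas phase, the geometries and harmonic frequencies too. The energy that vibrations keep at absolute zero, the zero-point energy, differs between starting point and saddle point: that difference is added. The barrier goes from 17.8 kcal/mol in electronic energy to 18.7 kcal/mol with zero-point energy: by +0.9 kcal/mol. In the 239 reactions counted for this class the median correction is +1.0 kcal/mol, four in five from +0.7 kcal/mol to +1.3 kcal/mol. Among these reactions a correction of +1.0 kcal/mol brought the electronic barrier to the one with zero-point energy, within a margin of 0.3 kcal/mol, in at least four cases in five. 17.8 kcal/mol plus 1.0 kcal/mol makes 18.8 kcal/mol; computed: 18.7 kcal/mol; the gap, 0.1 kcal/mol, lies inside the margin. On the same geometries the more reliable ωB97M-V/def2-TZVP gives this step an electronic barrier of 24.9 kcal/mol.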